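Which bonds have to be made and broken in `Cl[c:1]1o[cH:5][cH:9][cH:4]1.c1csc([CH:7]=[O:8])c1>>Cl[C@@:1]12O[C@@H:5]([CH:9]=[CH:4]1)[O:8][C@H:7]2c1cccs1`?

As drawn, from left to right, this step is a hetero-Diels-Alder reaction of a diene with a heterodienophile.

Two bonds are new on the product side: C1-C7 and C5-O8. No pair of atoms bonded on the left comes apart; what is gone are three double bonds. C1-C4 drops to a single bond, C9-C5 drops to a single bond, and C7-O8 drops to a single bond, while C4-C9 rises to a double bond. The diene is a furan, a ring of five atoms in which one oxygen stands between C1 and C5, and C4 and C9 complete the ring. C1 carries a chlorine atom, and C5, C9 and C4 each carry one hydrogen. The heterodienophile is an aldehyde: C7 bears one hydrogen, O8 and a thiophene ring, joined through the ring carbon next to sulfur. In the product, C1 and C5 are bridgeheads linked by three bridges: the furan oxygen alone, the pair C4 and C9, and the pair C7 and O8. C1, C5 and C7 are stereocentres, each drawn with a defined configuration.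

By reaction energy is meant the difference between the separate, relaxed molecules of the two sides; all energies are electronic energies in the gas phase; one set of geometries, optimised at B3LYP-D3(BJ)/def2-SVP, serves both levels. For this step the calculation gives a reaction energy of 16.9 kcal/mol at B3LYP/def2-SVP and of 7.8 kcal/mol at B3LYP-D3(BJ)/def2-SVP: a shift of -9.1 kcal/mol. Within the class, over 648 counted steps, the median shift is -6.7 kcal/mol and eight of ten fall between -8.3 kcal/mol and -5.1 kcal/mol; this step is among those counted and lies under that span. For a further step of this class, the reaction energy at B3LYP-D3(BJ)/def2-SVP is estimated as the one at B3LYP/def2-SVP less 6.7 kcal/mol; 1.6 kcal/mol is the margin (how far that span reaches from its median); the margin is on the shift between the two levels alone, not on how accurate either level is. This step by the rule: 16.9 kcal/mol less 6.7 kcal/mol comes to 10.2 kcal/mol, against 7.8 kcal/mol at B3LYP-D3(BJ)/def2-SVP, 2.4 kcal/mol away, outside the margin.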